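Question: how far along its path does the saddle point of the step below lie, and where does that place it among the steps of its class?

Read off the drawing, the reactant `C[C:1]1(C)[C:9](=O)[O:3][C@@H:2]1C=O` carries two methyl groups on C1, and a formyl group and one hydrogen on C2. C1 has no hydrogen: its four neighbours are the two methyl carbons, C2 and C9. C9 is a carbonyl carbon: besides C1 and O3 it holds a second oxygen, doubly bound. O3 is the ester oxygen, bound to C9 and C2. C2 is the one stereocentre drawn in the reactant, and the formyl carbon stands next to it, outside the ring. The atoms C1, C9, O3 and C2 close a ring of four members, and that ring contains the ester group.

The reaction as drawn is `C[C:1]1(C)[C:9](=O)[O:3][C@@H:2]1C=O>>C[C:1](C)=[CH:2]C=O.O=[C:9]=[O:3]`. As drawn, from left to right, this step is a loss of carbon dioxide from a beta-lactone ([2+2] cycloreversion to an alkene).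

Two bonds break, C1-C9 and C2-O3, and they share no atom. C1-C9 is a carbon-carbon bond that joins the carbon with the two methyl groups to the carbonyl carbon. C2-O3 is a carbon-oxygen bond that joins the carbon with the formyl group to the ester oxygen. The other two bonds of the ring stay in place and change their order: C1-C2 rises to a double bond, and O3-C9 rises to a double bond. Every bond of the ring is therefore touched by the step. C9 leaves with both its oxygens as `O=[C:9]=[O:3]`, where it stands between O3 and the oxygen that it already held. The other product, `C[C:1](C)=[CH:2]C=O`, is an aldehyde with the two methyl groups on C1, and the hydrogen and the formyl group on C2. Its new carbon-carbon double bond stands next to the carbonyl of the formyl group, and the stereocentre of the reactant is gone. The formyl group and the two methyl groups come through as drawn, each on the carbon that bore it in the reactant.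

Energies are electronic, at B3LYP-D3(BJ)/def2-SVP in the gas phase, counted from the minimum at the reactant end of the path; how far a bond has come means the share made of its change in Wiberg bond order between the path's two ends. The step has a barrier of 40.5 kcal/mol and a reaction energy of -22.0 kcal/mol. The saddle point has C1-C9 at 1.79 Å (bond order 0.53) and C2-O3 at 2.11 Å (bond order 0.22). 59%: so far, on the mean, the two breaking bonds have come at the saddle point; over 142 steps of the class, computed alike, the median is 59%, and the middle eight tenths run from 57% to 60%: this step lies at that median. Cut in two at their median reaction energy, -14.7 kcal/mol, these steps stand so: the more downhill half has its saddle points at a median of 59%, the other half at 59%: within a point of each other: in this class the two halves do not part; this step is of the more downhill half. Beside two other classes computed alike, from the most downhill on, each with its median reaction energy and the median of how far the bonds have come at its saddle points: an epoxidation of an alkene by a peracid (the Prilezhaev reaction), 120 steps: -52.6 kcal/mol, 28%; this step's class, 142 steps: -14.7 kcal/mol, 59%; an electrocyclic ring opening of a cyclobutenone to a vinylketene, 632 steps: -1.5 kcal/mol, 59%. Over the steps of this step's class the bond in C1-C9's place is the further along at the saddle point in 0 of every 100, the one in C2-O3's place in 98; in 2 the two are level or no call can be made; in this step C2-O3 is the further along. A next step of this step's class has 2 points to allow for around the class's median: eight of ten or more of its steps keep within that.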